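Look at the reaction as drawn, and start with what sits on the atoms that react: `[BH3-:8][NH3+:7].C/[N:5]=[CH:1]/c1ccccc1Cl>>[BH2:8][NH2:7].C[NH:5][CH2:1]c1ccccc1Cl`. What do you find there? On the left stands the amine borane `[BH3-:8][NH3+:7]`, with B8 and N7 joined to each other. Each of these two atoms carries three hydrogens, and the formal charges are drawn as minus on boron and plus on nitrogen. H8 is one of the three hydrogens on B8, and H7 is one of the three on N7. The partner is the imine `C/[N:5]=[CH:1]/c1ccccc1Cl`. Its N5 bears a methyl group and no hydrogen. Its C1 bears one hydrogen and a benzene ring, and that ring has a chlorine on the carbon next to the one joined to C1.

The step drawn here, read from left to right, is a transfer of two hydrogens from an amine borane to an imine.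

What changes, then? Two bonds form: H7-N5 and H8-C1. Two bonds break: H7-N7 and B8-H8. So H7 passes from one nitrogen to another, N7 to N5, and H8 passes from boron to carbon, B8 to C1. C1-N5 drops to a single bond. Count the hydrogens on each side: the amine borane gives up two, one each from B8 and N7, and the imine takes up two, one each at C1 and N5.

And what stands on the right? You get `C[NH:5][CH2:1]c1ccccc1Cl`, a secondary amine. Its N5 carries the methyl group, the former H7 and C1, and its C1 carries the chlorinated ring and two hydrogens, the former H8 among them. The other product, `[BH2:8][NH2:7]`, has B8 and N7 joined, each with two hydrogens, and it is drawn with no formal charges. The methyl group and the chlorinated ring come through as drawn on the left. Four bonds to hydrogen are the ones to watch from one end of the path to the other: H7-N5, H8-C1, H7-N7 and B8-H8.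

At B3LYP-D3(BJ)/def2-SVP in the gas phase: electronic energies, counted from the complex of the two partners; a bond's progress is the share made of its change in Wiberg bond order between the path's two ends. 17.8 kcal/mol is the barrier, -19.3 kcal/mol the reaction energy. The saddle point has H7-N5 at 1.29 Å (bond order 0.44), H8-C1 at 1.62 Å (bond order 0.27), H7-N7 at 1.29 Å (bond order 0.46) and B8-H8 at 1.33 Å (bond order 0.64). At the saddle point the four forming and breaking bonds have come 38% of their way on the mean; its class, 36 steps computed alike, has a median of 38%, with eight of ten from 36% to 41%: this step lies inside that span. Halved at the median of their reaction energies, -19.1 kcal/mol, these steps show a median of 38% at the saddle points of the more downhill half and of 38% in the other half: in this class the two halves do not part clearly; this step is of the more downhill half. Beside two other classes computed alike, from the most downhill on, each with its median reaction energy and the median of how far the bonds have come at its saddle points: 149 steps of the kind a 1,3-dipolar cycloaddition of a nitrile imine to an alkyne: -107.9 kcal/mol, 15%; this step's own class, 36 steps: -19.1 kcal/mol, 38%; 34 steps of the kind a [2+2] cycloreversion of a beta-lactam to an alkene and an isocyanate: +13.8 kcal/mol, 66%.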